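Start with what sits on the reacting atoms in `[CH2:8]=[NH+:9][CH2-:1].Fc1cc(F)cc(C[C:6]#[CH:2])c1>>Fc1cc(F)cc(C[C:6]2=[CH:2][CH2:8][NH:9][CH2:1]2)c1`. The left-hand molecule, `[CH2:8]=[NH+:9][CH2-:1]`, is a chain of three heavy atoms with hydrogens as its sole substituents. N9 stands in the middle, carrying one hydrogen and a formal plus charge. C8 is a methylene end, joined to N9 by a double bond. C1 is the other methylene end, joined to N9 by a single bond and carrying the formal minus charge. The other molecule, `Fc1cc(F)cc(C[C:6]#[CH:2])c1`, is a terminal alkyne. C2 is the outer end of the triple bond and carries one hydrogen. C6, the inner alkyne carbon, carries a methylene group, and that methylene links to a benzene ring with a fluorine on each of the two positions meta to the link. As drawn, then, the two ends of the triple bond carry different groups.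

The step drawn here, read from left to right, is a 1,3-dipolar cycloaddition of an azomethine ylide to an alkyne.

Reading the labels across the arrow, C8 joins C2 and C1 joins C6, so two new bonds form, C8-C2 and C1-C6, and a ring closes. In `Fc1cc(F)cc(C[C:6]2=[CH:2][CH2:8][NH:9][CH2:1]2)c1` that ring holds five atoms: C6, C2, C8, N9 and C1. C8-N9 drops to a single bond, and C2-C6 stands as the double bond of the ring. N9 keeps its hydrogen and is now a neutral ring amine, and the fluorinated benzyl group stays on C6. What the drawing leaves open is where the transition state lies on the path, how high it stands, and how the two new bonds share out the change.

Energies are given in electronic energy at B3LYP-D3(BJ)/def2-SVP in the gas phase and a barrier is counted from the complex of the two partners, unless something else is named. By bond order is meant the Wiberg bond order in the IAO basis.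

Take C8-C2 and C1-C6 as the bonds to watch. 25% of the way along the stretch of the path in which the bonds change, the electronic energy at B3LYP-D3(BJ)/def2-SVP in the gas phase lies 5.6 kcal/mol above the complex of the two partners; C8-C2 measures 2.59 Å (bond order 0.16), C1-C6 measures 2.57 Å (0.15).

Where on this stretch does the transition state lie? 30% of the stretch of the path in which the bonds change lies before the transition state.

How high is the climb to it? The calculation gives a barrier of 5.8 kcal/mol at B3LYP-D3(BJ)/def2-SVP in the gas phase, in electronic energy, above the complex of the two partners. Beside it stands a barrier of 6.3 kcal/mol at ωB97M-V/def2-TZVP//B3LYP-D3(BJ)/def2-SVP in the gas phase, in electronic energy, above the complex of the two partners.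

Which of C8-C2 and C1-C6 has come further at that saddle point? At the transition state, C8-C2 and C1-C6 are about equally far along.

And along the path, do the two change together or one after the other? Along the path C8-C2 and C1-C6 change together.

At what share of the stretch is each of them half changed? C8-C2 is half changed at 52% of the stretch of the path in which the bonds change, and C1-C6 is half changed at 53% of that stretch.

Now back to C8 and C2, and to C1 and C6. 97% of the way along the stretch of the path in which the bonds change, the electronic energy at B3LYP-D3(BJ)/def2-SVP in the gas phase lies 63.7 kcal/mol below the complex of the two partners; C8-C2 measures 1.67 Å (bond order 0.95), C1-C6 measures 1.62 Å (0.94). At 97% of that stretch the path is not yet at its end: the energy there lies 12.8 kcal/mol above the minimum at the product end of the path. The step as a whole has a reaction energy of -76.5 kcal/mol at B3LYP-D3(BJ)/def2-SVP in the gas phase, in electronic energy, between the minima at the two ends of the path.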